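The step as drawn is `O=C1CC[N+:8](=[CH2:9])[N-:6]1.C[C:7]#[C:1]c1cccc(F)c1>>C[C:7]1=[C:1](c2cccc(F)c2)[N:6]2C(=O)CC[N:8]2[CH2:9]1`. As drawn, from left to right, this step is a 1,3-dipolar cycloaddition of an azomethine imine to an alkyne.

The first reactant, `[CH2:9]=[N+:8]1CCC(=O)[N-:6]1`, is built on a five-membered ring of three carbons and two directly bonded nitrogens. N6 bears the formal negative charge and is bonded to the ring's carbonyl carbon. N8 bears the formal positive charge; besides N6, it is bonded to a ring methylene group and, by a double bond outside the ring, to the methylene carbon C9, which carries two hydrogens and no other group. The second reactant, `C[C:7]#[C:1]c1cccc(F)c1`, has no hydrogen on either alkyne carbon: C7 carries a methyl group, and C1 carries a phenyl ring with fluorine meta to the point of attachment.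

Two bonds form. C9-C7 joins the methylene carbon to the methyl-bearing alkyne carbon, and N6-C1 joins the negatively charged nitrogen to the aryl-bearing alkyne carbon. C9-N8 drops to a single bond, and C7-C1, a triple bond in the alkyne, is a double bond in the product, `C[C:7]1=[C:1](c2cccc(F)c2)[N:6]2C(=O)CC[N:8]2[CH2:9]1`. Neither N6 nor N8 has a formal charge there. The atoms C9, C7, C1, N6 and N8 make up a new five-membered ring, which shares the nitrogen-nitrogen bond with the ring that holds the carbonyl group.

Every structure stays as optimised in the gas phase; a solvent model changes the energy alone; all barriers rest on electronic energies from B3LYP-D3(BJ)/def2-SVP; the zero of every barrier is the separated molecules. From the gas phase to a conductor-like polarizable continuum model of toluene this step's barrier goes from 6.1 kcal/mol to 8.5 kcal/mol, a shift of +2.4 kcal/mol with the change of medium. Among the steps counted for the class, 187 in all, this change of medium moves the barrier by +1.7 kcal/mol in the median; +1.0 kcal/mol to +3.0 kcal/mol covers eight of ten steps; this step belongs to those counted and lies within that span. As for a further step of this class, the class's rule gives that step's barrier in the conductor-like model of toluene as the one in the gas phase plus 1.7 kcal/mol, plus or minus 1.3 kcal/mol (so far does the span reach from its median); such a margin leaves the continuum model's own error aside; at 1.3 kcal/mol the margin is over half of the median's 1.7 kcal/mol: the rule says which way the barrier shifts rather than how far. On the present step 6.1 kcal/mol plus 1.7 kcal/mol comes out at 7.8 kcal/mol, and the calculation in the conductor-like model of toluene has 8.5 kcal/mol; the two lie 0.7 kcal/mol apart, inside the margin; with nothing added the gap would be 2.4 kcal/mol.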